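`[H]/[N:7]=[CH:8]/[C:6](=C)[C:3](N)=O`

Look at the bonds you have to make and break: C3-N7 forms and C3-C6 breaks. Write the reactant as `[H]/[N:7]=[CH:8]/[C:6](=C)[C:3](N)=O` and the product as `C=[C:6]=[CH:8][NH:7][C:3](N)=O`, and set the two drawings side by side. In the reactant, C3 is the carbonyl carbon of a primary amide, and it is bonded to C6. C6 also carries a terminal methylene group by a double bond, and it holds C8, the imine carbon, whose partner is N7 with its one hydrogen. In the product, the amide carbon sits on N7, which makes it the carbonyl carbon of a urea, and C6 is the middle carbon of an allene. So the amide group changes places, from carbon to nitrogen.

What else has to adjust? C6-C8 rises to a double bond. C8-N7 drops to a single bond. Count the reacting atoms: C3, C6, C8 and N7. They form a ring of four atoms at the saddle point.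

Now you have real questions. How long are the two bonds to C3 at the saddle point? How much bonding does each of them hold there? Which side does the saddle point look like?

Take the geometry to begin with. The calculation gives lengths of 1.61 Å for C3-N7 and 2.06 Å for C3-C6 at the transition state.

For the bonding you need a convention: the charges are IAO charges and the bond orders are of Wiberg's kind, in the IAO basis, at B3LYP-D3(BJ)/def2-SVP on the data set's geometries. On how much each has changed: C3-N7 has made 64% of its change in bond order at the transition state, and C3-C6 has made 58% of its change in bond order. What about the two bonds that only change their order? For these the calculation gives a C6-C8 bond order of 1.25 and a C8-N7 bond order of 1.61. On the position of the saddle point, the calculation finds that the transition state is late.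

Where does the charge sit in the ring of four? The calculation puts a charge of 0.47 e on C3 at the transition state, with a charge of -0.23 e on C6 and a charge of -0.24 e on N7.

Only now do you ask about energy. A word on conventions: what follows is electronic energy at B3LYP-D3/TZVP in the gas phase wherever nothing else is named, with each barrier counted from the reactant as the data set optimised it on its own. The energies are the RGD1 data set's own, at B3LYP-D3/TZVP; the set assigned the saddle point to this reaction with a trained classifier and reports no path followed from it at a DFT level; bond orders and charges are ours, at B3LYP-D3(BJ)/def2-SVP on the data set's geometries.

How high is the barrier? The calculation gives a 64.6 kcal/mol barrier in electronic energy at B3LYP-D3/TZVP in the gas phase (above the reactant as the data set optimised it on its own). How do the two sides compare? The calculation gives a reaction energy of 8.5 kcal/mol in electronic energy at B3LYP-D3/TZVP in the gas phase (between the molecules of the two sides, each as the data set optimised it on its own). And the way back, from urea to amide? For that the calculation gives a 56.1 kcal/mol reverse barrier in electronic energy at B3LYP-D3/TZVP in the gas phase (above the product as the data set optimised it on its own).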